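I look at the drawing: `C[C:3](=[O:4])[N:2](C)[Si:7](C)(C)c1ccoc1>>C/[C:3]([O:4][Si:7](C)(C)c1ccoc1)=[N:2]\C`. On the left, Si7 sits on N2. Si7 carries two methyl groups and a furyl ring. N2 also bears a methyl group, and it is joined to C3. C3 carries a methyl group and a double bond to O4. On the right, Si7 sits on O4, and N2 is double-bonded to C3. So Si7-N2 breaks and Si7-O4 forms. N2-C3 rises to a double bond. C3-O4 drops to a single bond. I commit to that reading of the bonds.

The step drawn here, read from left to right, is a 1,3-shift of a silyl group from nitrogen to oxygen.

What should this cost? The forecaster pictured one concerted move, with silicon briefly pentacoordinate between N2 and O4. The forecaster reasoned that the angles at C3 and Si7 would be poor, and that silicon would tolerate the extra contact. The forecaster argued that the oxygen would already be nucleophilic. The furyl ring should make silicon more electrophilic and should lower the barrier somewhat. From these points the forecaster guessed a figure for the barrier.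

And the balance of the step? The forecaster reasoned that a silicon-nitrogen bond and a carbonyl would be traded for a silicon-oxygen bond and a carbon-nitrogen double bond. The forecaster judged the silicon-oxygen bond to be the stronger silicon bond. It thought that the amide would lose more stabilisation than the imidate would gain. These effects were expected to nearly cancel.

Now I need real energies. The level is ωB97M-V/def2-TZVP//B3LYP-D3(BJ)/def2-SVP in the gas phase and the energies are given in electronic energy, unless something else is named; a barrier is counted from the reactant at its lowest located minimum.

I go to the saddle point. The calculation finds a barrier of 15.7 kcal/mol in electronic energy above the reactant at its lowest located minimum at ωB97M-V/def2-TZVP//B3LYP-D3(BJ)/def2-SVP in the gas phase. The blind forecast of 27.0 kcal/mol for the barrier in electronic energy above the reactant at its lowest located minimum at ωB97M-V/def2-TZVP//B3LYP-D3(BJ)/def2-SVP in the gas phase came out 11.3 kcal/mol too high.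

Next I keep the geometries and change the level. On the geometries optimised at B3LYP-D3(BJ)/def2-SVP, the saddle point's and those of the minima on both sides, the barrier in electronic energy above the reactant at its lowest located minimum in the gas phase comes to 18.3 kcal/mol at B3LYP-D3(BJ)/def2-SVP, 16.7 kcal/mol at B3LYP/6-31G(d), 15.6 kcal/mol at PBE0-D3(BJ)/def2-TZVP, 18.0 kcal/mol at ωB97X-D/def2-SVP and 15.7 kcal/mol at ωB97M-V/def2-TZVP.

I take the comparisons one at a time. Set against B3LYP-D3(BJ)/def2-SVP, B3LYP/6-31G(d)//B3LYP-D3(BJ)/def2-SVP lowers the barrier, counted from the reactant at its lowest located minimum, by 1.6 kcal/mol, both in electronic energy in the gas phase. My second comparison is this: set against B3LYP-D3(BJ)/def2-SVP, PBE0-D3(BJ)/def2-TZVP//B3LYP-D3(BJ)/def2-SVP lowers the barrier, counted from the reactant at its lowest located minimum, by 2.7 kcal/mol, both in electronic energy in the gas phase. For the third, set against B3LYP-D3(BJ)/def2-SVP, ωB97X-D/def2-SVP//B3LYP-D3(BJ)/def2-SVP moves the barrier, counted from the reactant at its lowest located minimum, by 0.3 kcal/mol, which counts as about the same, both in electronic energy in the gas phase.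

Then I change the medium. Going from the gas phase to a conductor-like polarizable continuum model of acetonitrile at B3LYP-D3(BJ)/def2-SVP, in electronic energy, moves the barrier, counted from the reactant at its lowest located minimum, by 0.1 kcal/mol, which counts as about the same. With the second model of that solvent, going from the gas phase to the SMD (solvation model based on density) continuum model of acetonitrile at B3LYP-D3(BJ)/def2-SVP, in electronic energy, moves the barrier, counted from the reactant at its lowest located minimum, by 0.7 kcal/mol, which counts as about the same. Turning to the other solvent, going from the gas phase to a conductor-like polarizable continuum model of toluene at B3LYP-D3(BJ)/def2-SVP, in electronic energy, moves the barrier, counted from the reactant at its lowest located minimum, by 0.1 kcal/mol, which counts as about the same. Once more for that solvent, going from the gas phase to the SMD (solvation model based on density) continuum model of toluene at B3LYP-D3(BJ)/def2-SVP, in electronic energy, moves the barrier, counted from the reactant at its lowest located minimum, by 0.5 kcal/mol, which counts as about the same.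

Where does the step lead? The path closes with a reaction energy in electronic energy between the minima at the two ends of the path at ωB97M-V/def2-TZVP//B3LYP-D3(BJ)/def2-SVP in the gas phase that comes to 3.3 kcal/mol. I also note a reaction energy in electronic energy between the minima at the two ends of the path at B3LYP-D3(BJ)/def2-SVP in the gas phase that comes to 4.4 kcal/mol. I close on a reaction energy in electronic energy between the separate, relaxed molecules of the two sides at ωB97M-V/def2-TZVP//B3LYP-D3(BJ)/def2-SVP in the gas phase that comes to 3.2 kcal/mol. The blind forecast of 1.0 kcal/mol for the reaction energy in electronic energy between the separate, relaxed molecules of the two sides at ωB97M-V/def2-TZVP//B3LYP-D3(BJ)/def2-SVP in the gas phase came out 2.2 kcal/mol too low.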